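What can be trusted before any energy is known? Only the drawing, so start there: `C/[CH:1]=[CH:8]/[CH:9]=[CH2:3].O=C1C=CC(=O)[CH:7]=[C:2]1F>>C[C@@H:1]1[CH:8]=[CH:9][CH2:3][C@@:2]2(F)C(=O)C=CC(=O)[C@@H:7]12`. On the quinone, the fluorine sits on C2, and C7 carries a hydrogen. On the diene, C3 is a bare methylene end, and the methyl group sits on C1 itself, an atom that gains a new bond to C7. The second member, `[CH2:3]=[CH:9]/[CH:8]=[CH:1]/C(F)(F)F`, carries a trifluoromethyl group on C1 in place of the methyl group, and the quinone stays as it was. The one change therefore sits directly on a reacting atom.

What should such a change do? The forecaster expected the quinone to draw electrons from the diene, and that the group on C1 would set how much the diene could give. A methyl group should be a mild donor and speed the addition. A trifluoromethyl group should withdraw density and slow it. The forecaster reasoned that its larger size would add a further penalty at C1. The forecaster concluded that the methyl member would have the lower barrier, and that the gap would reflect the full swing from donor to strong acceptor plus the added size.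

Energies are given in electronic energy at ωB97M-V/def2-TZVP//B3LYP-D3(BJ)/def2-SVP in the gas phase, unless something else is named, and a barrier is counted from the separated molecules. Each member's transition state is the exo one; the endo paths are not compared here. The blind forecast that the methyl member would have the lower barrier holds: the barrier in electronic energy above the separated molecules at ωB97M-V/def2-TZVP//B3LYP-D3(BJ)/def2-SVP in the gas phase for the trifluoromethyl member, 21.6 kcal/mol, is higher than that for the methyl member, 15.6 kcal/mol. The size of the gap is next: the blind forecast of 4.0 kcal/mol for the gap by which the methyl member would lie below the other, both barriers taken in electronic energy above the separated molecules at ωB97M-V/def2-TZVP//B3LYP-D3(BJ)/def2-SVP in the gas phase, came out 2.0 kcal/mol too small, which counts as a hit. The quantity to carry forward is the difference itself: the barrier in electronic energy above the separated molecules at ωB97M-V/def2-TZVP//B3LYP-D3(BJ)/def2-SVP in the gas phase of the trifluoromethyl member lies 6.0 kcal/mol above that of the methyl member.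

A difference in energy still leaves the transition states to be inspected. By bond order is meant the Wiberg bond order in the IAO basis, by charge the IAO charge, at B3LYP-D3(BJ)/def2-SVP. Where on the path do they stand? The transition state is early in both members. And what of the forming bonds? The two members are about the same in the mean share of their change in bond order that the two forming bonds have made, the charge on C3 and the charge on C2, all at the transition state.

The change sits on C1. The next thing to ask about is the charge on that atom. The charge on C1 at the transition state of the methyl member, -0.05 e, is more positive than that at the transition state of the trifluoromethyl member, -0.16 e. Its new bonding partner matters as well, and the calculation has C7 with a charge of -0.23 e at the transition state of the methyl member, beside C7 with a charge of -0.21 e at the transition state of the trifluoromethyl member.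

How evenly do C3-C2 and C1-C7 form? The synchronicity at the transition state of the methyl member, 0.85, is smaller than that at the transition state of the trifluoromethyl member, 0.99. At the transition state of the trifluoromethyl member, C3-C2 and C1-C7 are about equally far along.

Where does the step end? The reaction energy in electronic energy between the separate, relaxed molecules of the two sides at ωB97M-V/def2-TZVP//B3LYP-D3(BJ)/def2-SVP in the gas phase for the methyl member, -45.0 kcal/mol, and that for the trifluoromethyl member, -44.4 kcal/mol, are about the same.

What do the barriers look like at the level of the geometries? The barrier in electronic energy above the separated molecules at B3LYP-D3(BJ)/def2-SVP in the gas phase for the trifluoromethyl member, 14.4 kcal/mol, is higher than that for the methyl member, 8.8 kcal/mol.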